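Look at the ring before anything else. The reactant `CC(C)(C)[C@H:8]1[CH:9]=[CH:4][CH2:2][O:3][C:1]1=O` is a six-membered lactone. C8 carries the tert-butyl group and sits between the carbonyl carbon C1 and the alkene carbon C9. C9 is double-bonded to C4, C4 is joined to the methylene carbon C2, and C2 hangs on the ring oxygen O3, which leads back to C1. What has to happen to reach `[CH2:2]=[CH:4]/[CH:9]=[CH:8]\C(C)(C)C` and `O=[C:1]=[O:3]`? C8-C1 breaks and C2-O3 breaks. C8-C9 rises to a double bond, and C4-C2 rises to a double bond. C9-C4 drops to a single bond. O3-C1 rises to a double bond, and carbon dioxide is free.

What would you expect from the drawing alone? A forecaster who saw only the structures reasoned that the electrons shift around a closed cycle of six atoms, so the path should run in one stage through a single transition state. The forecaster thought that the tert-butyl group on C8 could support developing radical or positive character there, so C8-C1 should change before C2-O3. It reasoned that the cleavage of C2-O3 would be helped only once conjugation toward C4 and C9 had begun. The forecaster argued that ordinary ring sigma bonds must be given up, and on that reasoning it guessed its barrier. It expected the transition state to be central.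

Now walk the path with me, from the lactone toward the diene. Two conventions are needed for that. On energies, barriers are counted from the minimum at the reactant end of the path; unless something else is named they are given in electronic energy, in the gas phase, at B3LYP-D3(BJ)/def2-SVP. On bonds, by bond order is meant the Wiberg bond order in the IAO basis, by charge the IAO charge.

Keep your eye on the two breaking bonds at the middle of the stretch. There, 50% into the stretch of the path in which the bonds change, the electronic energy at B3LYP-D3(BJ)/def2-SVP in the gas phase stands at 49.9 kcal/mol above the minimum at the reactant end of the path; C8-C1 is 1.76 Å long (bond order 0.63), C2-O3 is 2.20 Å long (0.29). Where does the transition state lie? The transition state comes at 51% of the stretch of the path in which the bonds change. At that spot C2-O3 is further along than C8-C1 at the transition state. You can pin the sequence down bond by bond: C2-O3 is half changed at 39% of the stretch of the path in which the bonds change, while C8-C1 is half changed at 60% of that stretch.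

How high is the top? The calculation finds a barrier of 49.9 kcal/mol in electronic energy above the minimum at the reactant end of the path at B3LYP-D3(BJ)/def2-SVP in the gas phase. On the same geometries, the second method yields a barrier of 55.7 kcal/mol in electronic energy above the minimum at the reactant end of the path at ωB97M-V/def2-TZVP//B3LYP-D3(BJ)/def2-SVP in the gas phase.

Now go on past the top and look at the same two bonds again, on the side of the products. At that stage, 75% into the stretch of the path in which the bonds change, the electronic energy at B3LYP-D3(BJ)/def2-SVP in the gas phase stands at 41.2 kcal/mol above the minimum at the reactant end of the path; C8-C1 is 2.07 Å long (bond order 0.26), C2-O3 is 2.38 Å long (0.07).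

That leaves the forecast to be settled, item by item. The blind forecast that the path would run in one stage holds: the path runs in one stage. As to where the saddle point sits, the forecast that the transition state would be central holds: judged by how far the bond changes have come, the transition state is central. On the sequence of the two cleavages: the forecast that C8-C1 would change before C2-O3 along the path does not hold: along the path C8-C1 lags behind C2-O3. And for the height, the blind forecast of 39.0 kcal/mol for the barrier in electronic energy above the minimum at the reactant end of the path at B3LYP-D3(BJ)/def2-SVP in the gas phase lies 10.9 kcal/mol under the calculated value.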